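I read the drawing before anything else. I take the fluoro member as my pattern: `F/[CH:4]=[CH:8]/[CH:5]=[CH2:6].N#Cc1cccc([CH:3]=[O:9])c1>>N#Cc1cccc([C@H:3]2[CH2:6][CH:5]=[CH:8][C@@H:4](F)[O:9]2)c1`.

C4 carries the fluorine. C8 and C5 each carry one hydrogen. C6 is a bare methylene end. On the other partner, `N#Cc1cccc([CH:3]=[O:9])c1`, C3 is the aldehyde carbon and carries the benzene ring, and the cyano group sits on that ring. O9 is the aldehyde oxygen, bonded to C3 alone.

Which bonds must change? C6-C3 forms. C4-O9 forms. Those are the two new bonds, and they tie the two ends of the diene to the two atoms of the carbonyl. C3-O9 drops to a single bond. C6-C5 and C8-C4 each drop to a single bond. C5-C8 rises to a double bond. The reacting atoms form a ring of six atoms. The drawn product, `N#Cc1cccc([C@H:3]2[CH2:6][CH:5]=[CH:8][C@@H:4](F)[O:9]2)c1`, holds O9, C3, C6, C5, C8 and C4 in one ring. I have the frame.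

What differs from member to member? One thing: the group on C4. The aldehyde is the same in all eight. The group sits on the carbon that bonds to O9, at the diene end away from C6. I sort the eight by the atom that joins the group to C4. The hydrogen member, `[CH2:6]=[CH:5][CH:8]=[CH2:4]`, has a plain hydrogen there. Two members put a halogen on C4: the fluoro member and the bromo member, `[CH2:6]=[CH:5]/[CH:8]=[CH:4]/Br`. The methoxy member, `[CH2:6]=[CH:5]/[CH:8]=[CH:4]/OC`, joins through oxygen. The methylthio member, `[CH2:6]=[CH:5]/[CH:8]=[CH:4]/SC`, joins through sulfur. Three join through carbon: the methyl member, `[CH2:6]=[CH:5]/[CH:8]=[CH:4]/C`, the trifluoromethyl member, `[CH2:6]=[CH:5]/[CH:8]=[CH:4]/C(F)(F)F`, and the acetyl member, `[CH2:6]=[CH:5]/[CH:8]=[CH:4]/C(C)=O`, whose carbonyl carbon sits on C4. That is my grouping, and I stay with it.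

Before any number, I set down what a forecaster made of these drawings.

The forecaster reasoned that the cyano group would leave the aldehyde fairly poor in electrons. The forecaster reasoned that the barrier would then depend on how nucleophilic the diene was. It reasoned that a donor on C4 would push density through to C6 and would ease the positive character growing at C4. Donors should then lower the barrier, and acceptors should raise it. The forecaster expected the methylthio group to give the lowest barrier through its soft sulfur lone pair. The methoxy group would act the same way and should lie just behind it. A methyl group should come next as a weak donor, slightly below the bare diene. The forecaster thought that bromo and fluoro would both sit above hydrogen, with fluoro above bromo, since inductive pull would drain the diene and would be strongest for fluorine. The acetyl group should stand above those two by pulling density away from C6. The forecaster expected the trifluoromethyl group to give the highest barrier of all, since it would sit on the carbon bonding to oxygen and would offer no conjugation to compensate.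

Energies enter now. The setting, unless another is named: electronic energy, ωB97M-V/def2-TZVP//B3LYP-D3(BJ)/def2-SVP, the gas phase, with a barrier measured from the separated molecules.

Next, the sequence of the eight. The blind forecast that the barriers would rise in the order the methylthio member, the methoxy member, the methyl member, the hydrogen member, the bromo member, the fluoro member, the acetyl member and the trifluoromethyl member does not hold: in rising order of the barrier in electronic energy above the separated molecules at ωB97M-V/def2-TZVP//B3LYP-D3(BJ)/def2-SVP in the gas phase: the methoxy member, 16.3 kcal/mol; the methylthio member, 18.2 kcal/mol; the methyl member, 20.5 kcal/mol, and the fluoro member, 20.6 kcal/mol, about the same; the bromo member, 23.5 kcal/mol, and the acetyl member, 23.8 kcal/mol, and the hydrogen member, 24.3 kcal/mol, about the same; the trifluoromethyl member, 25.6 kcal/mol. The spread comes out as a range of 9.3 kcal/mol between the lowest and the highest value of the barrier in electronic energy above the separated molecules at ωB97M-V/def2-TZVP//B3LYP-D3(BJ)/def2-SVP in the gas phase in the series.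

I turn to the saddle points themselves. I want bond orders there. The bond orders are of Wiberg's kind, in the IAO basis, at B3LYP-D3(BJ)/def2-SVP. I pick four members and take both new bonds in each.

I begin with the hydrogen member. C6-C3 has made 44% of its change in bond order at the transition state of the hydrogen member, and C4-O9 has made 41% of its change in bond order. C6-C3 and C4-O9 are about equally far along at the transition state of the hydrogen member. The transition state of the hydrogen member is central.

On to the trifluoromethyl member. C6-C3 has made 46% of its change in bond order at the transition state of the trifluoromethyl member, and C4-O9 has made 43% of its change in bond order. C6-C3 and C4-O9 are about equally far along at the transition state of the trifluoromethyl member. The transition state of the trifluoromethyl member is central.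

Now the member with sulfur on C4. C6-C3 has made 55% of its change in bond order at the transition state of the methylthio member, and C4-O9 has made 27% of its change in bond order. At the transition state of the methylthio member, C6-C3 is further along than C4-O9. The transition state of the methylthio member is central.

Then the member with oxygen on C4. C6-C3 has made 50% of its change in bond order at the transition state of the methoxy member, and C4-O9 has made 28% of its change in bond order. C6-C3 is further along than C4-O9 at the transition state of the methoxy member. The transition state of the methoxy member is early.

I keep those four in mind and go to a plainer measure: distances, for all eight. The optimised structures have lengths of 2.08 Å for C6-C3 and 1.97 Å for C4-O9 at the transition state of the fluoro member, beside lengths of 2.09 Å for C6-C3 and 1.97 Å for C4-O9 at the transition state of the hydrogen member. Then come lengths of 2.08 Å for C6-C3 and 1.95 Å for C4-O9 at the transition state of the trifluoromethyl member and lengths of 1.93 Å for C6-C3 and 2.17 Å for C4-O9 at the transition state of the methylthio member. Next stand lengths of 2.01 Å for C6-C3 and 2.00 Å for C4-O9 at the transition state of the bromo member and lengths of 2.05 Å for C6-C3 and 2.01 Å for C4-O9 at the transition state of the methyl member. The remaining two are lengths of 2.00 Å for C6-C3 and 2.11 Å for C4-O9 at the transition state of the methoxy member and lengths of 2.00 Å for C6-C3 and 2.01 Å for C4-O9 at the transition state of the acetyl member.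

Does the C6-C3 distance go along with the barrier?

Among the eight members, in thirteen of the eighteen pairs that differ in both, the lower barrier in electronic energy above the separated molecules at ωB97M-V/def2-TZVP//B3LYP-D3(BJ)/def2-SVP in the gas phase goes with the shorter C6-C3 distance at the transition state, in the other five with the longer: the two do not go one way together; in six further pairs the barrier differs though that distance does not.

Now the other new bond, C4-O9.

Among the eight members, in sixteen of the eighteen pairs that differ in both, the lower barrier in electronic energy above the separated molecules at ωB97M-V/def2-TZVP//B3LYP-D3(BJ)/def2-SVP in the gas phase goes with the longer C4-O9 distance at the transition state, in the other two with the shorter; in six further pairs the barrier differs though that distance does not.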